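For the bonds to be made and broken, the starting point is the labelled reaction `c1ccc([C@H:4]2O[CH2:5][CH:1]=[CH:8]2)nc1>>c1ccc(-[c:4]2o[cH:5][cH:1][cH:8]2)nc1.[H][H]`. The step drawn here, read from left to right, is a loss of dihydrogen from a five-membered ring (a 1,4-elimination across the ring). H4-H5 has to form, giving `[H][H]`, and H4-C4 and C5-H5 have to break. The reactant, `[CH:1]1=[CH:8][C@@H:4](c2ccccn2)O[CH2:5]1`, is a dihydrofuran: a five-membered ring of one oxygen and the four carbons C4, C8, C1 and C5, with a double bond drawn between C8 and C1. C4 and C5 are the two ring carbons bonded to the oxygen. C4 bears H4 and a pyridine ring, attached through the pyridine carbon next to the pyridine nitrogen. C5 is a methylene carbon bearing H5 and a second hydrogen. In the product, the furan `c1ccc(-[c:4]2[cH:8][cH:1][cH:5]o2)nc1`, C4-C8 rises to a double bond, C1-C5 rises to a double bond, and C8-C1 drops to a single bond. C4 now bears the pyridine ring and no hydrogen, and C5 bears one hydrogen. The geometries come from B3LYP-D3(BJ)/def2-SVP; the barriers, electronic energies in the gas phase, count from the reactant at its lowest located minimum. 53.6 kcal/mol at M06-2X/def2-TZVP, 52.5 kcal/mol at ωB97M-V/def2-TZVP: this step's barrier moves by -1.1 kcal/mol between the two. Computed alike, 266 steps of its class show a median move of -1.1 kcal/mol; between -1.7 kcal/mol and -0.9 kcal/mol fall eight of ten moves: this step lies inside that span. Take the barrier at M06-2X/def2-TZVP of a next step computed alike and add the median of its class; the barrier at ωB97M-V/def2-TZVP should lie within 0.6 kcal/mol of that: no fewer than eight of ten counted steps lay within the allowance. Before anything is added, this step's two barriers stand 1.1 kcal/mol apart; counting the median in, the sum is 52.5 kcal/mol, the distance 0.0 kcal/mol: within the allowance. This step is one of the 266 steps counted.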